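Start with what hangs on the reacting atoms in `COC(=O)C[N+:3](=[CH2:4])[O-:6].C[C:8]([N+](=O)[O-])=[CH2:7]>>COC(=O)C[N:3]1[CH2:4][CH2:7][C@:8](C)([N+](=O)[O-])[O:6]1`.

The step drawn here, read from left to right, is a 1,3-dipolar cycloaddition of a nitrone to an alkene.

On the left stand two molecules. The nitrone `[CH2:4]=[N+:3]([O-:6])CC(=O)OC` has C4 as a bare methylene end, double-bonded to N3; N3 carries a formal positive charge, the negatively charged O6, and a methylene that leads on to a methyl ester group. The alkene `[CH2:7]=[C:8](C)[N+](=O)[O-]` has a bare methylene end too, C7, double-bonded to C8, and C8 holds both a methyl group and a nitro group.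

On the right stands one molecule, `COC(=O)C[N:3]1[CH2:4][CH2:7][C@:8](C)([N+](=O)[O-])[O:6]1`, with a ring of five atoms: N3, C4, C7, C8 and O6. Two new bonds close it: C4-C7 joins the two methylene ends, and O6-C8 ties the oxygen of the nitrone to the carbon with the nitro group. C4-N3 drops to a single bond, and C7-C8 drops to a single bond. The formal charges on N3 and O6 are gone. C8 is now a stereocentre, drawn with one configuration, with the methyl group, the nitro group, O6 and C7 on it.

Electronic energies in the gas phase are used throughout; one set of geometries, optimised at B3LYP-D3(BJ)/def2-SVP, serves both levels; each reaction energy is taken between the separate, relaxed molecules of the two sides.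

At M06-2X/def2-TZVP this step's reaction energy is -42.0 kcal/mol; at ωB97M-V/def2-TZVP it is -43.1 kcal/mol, a shift of -1.1 kcal/mol.

Within the class, over 482 counted steps, the median shift is -1.6 kcal/mol and eight of ten fall between -2.5 kcal/mol and -0.8 kcal/mol; this step is among those counted and lies inside that span.

With a further step of this class in hand, the estimate of the reaction energy at ωB97M-V/def2-TZVP is the value at M06-2X/def2-TZVP less 1.6 kcal/mol, give or take 0.9 kcal/mol, that span's farthest reach from its median; that margin is on the change of level alone.

This step by the rule: -42.0 kcal/mol less 1.6 kcal/mol comes to -43.6 kcal/mol, where ωB97M-V/def2-TZVP gives -43.1 kcal/mol; the difference, 0.5 kcal/mol, is inside the margin.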